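On seeing the two structures, the forecaster thought of a cycloaddition that would close a ring in one event. The structures themselves say what has to happen. The whole change reads `FC(F)(F)/[CH:1]=[CH:5]/[CH:9]=[CH2:4].COC(=O)[CH:6]=[CH2:3]>>COC(=O)[C@H:6]1[C@@H:1](C(F)(F)F)[CH:5]=[CH:9][CH2:4][CH2:3]1`. Partner A is `[CH2:4]=[CH:9]/[CH:5]=[CH:1]/C(F)(F)F`, which bears C1, C4, C5 and C9, and partner B is `[CH2:3]=[CH:6]C(=O)OC`, which bears C3 and C6. In partner A the trifluoromethyl group stands on C1, and C4 is a methylene end that carries no substituent. In partner B the ester group stands on C6, and C3 is the methylene end. Two bonds form, C4-C3 and C1-C6. In the product `COC(=O)[C@@H]1CCC=C[C@@H]1C(F)(F)F` the two substituted carbons are neighbours in a ring of six atoms.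

The forecaster reasoned that the ester group would make C3 the more reactive end of partner B. It reasoned that C6 would be the less electrophilic carbon. On the other side, the forecaster argued that C4 would be the better nucleophilic end of partner A. From this the forecaster expected C4-C3 to be the shorter of the two new contacts at the saddle point, and it expected C1-C6 to be the longer one. The forecaster also thought that the trifluoromethyl group would take away some of the nucleophilic character of partner A. With both partners poor in electrons, the forecaster expected a mediocre orbital match and a barrier above that of an activated case of this reaction. It reasoned that the cost of bringing two molecules together should be counted in that barrier as well. As for the place of the saddle point on the way from reactants to product, the forecaster expected it to be central.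

The geometry comes before the energies. The optimised saddle point, endo and with partner A in its s-cis form, has the reacting atoms in a ring of six and shows a single imaginary frequency of 435i cm-1. Between the two methylene ends the calculation finds C4-C3 at 2.10 Å at the transition state. The forecast of 2.10 Å for C4-C3 is exactly the calculated value and counts as a hit. The contact between the two substituted carbons is the next to look at, and the same structure has C1-C6 at 2.44 Å. On this second distance, the forecast of 2.45 Å for C1-C6 is 0.01 Å longer than the calculated value and counts as a hit. For scale, the finished ring has C4-C3 at 1.54 Å at the product end of the path and C1-C6 at 1.56 Å.

Lengths alone do not say how much bonding is present, and a second measure is needed; bond orders are Wiberg bond orders in the IAO basis and charges are IAO charges, at B3LYP-D3(BJ)/def2-SVP. By that measure the saddle point carries a bond order of 0.44 for C4-C3 at the transition state and a bond order of 0.26 for C1-C6. Set against the whole change of each bond, C4-C3 stands at 44% of its change in bond order, and C1-C6 stands at 27% of its change in bond order. On average the two forming bonds stand at 35% of their change in bond order. Along the computed path itself, along the path the bonds change in one stage. Where the saddle point lies is thereby addressed: the blind forecast that the transition state would be central does not hold: this is an early transition state.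

There remain the energies, and a convention has to be fixed for them: what follows is free energy (low modes after Grimme, 1 atm) at ωB97M-V/def2-TZVP on geometries from B3LYP-D3(BJ)/def2-SVP in the gas phase wherever nothing else is named, with each barrier counted from the separated molecules. The cost of reaching the saddle point can be split between the two molecules and their contact, and here the 19.5 kcal/mol of electronic energy to distort partner A, the 9.3 kcal/mol of electronic energy to distort partner B and the electronic interaction energy of -20.6 kcal/mol between them add up to the barrier of 8.2 kcal/mol in electronic energy above the separated molecules at B3LYP-D3(BJ)/def2-SVP in the gas phase. The ring closure as a whole comes with a -26.0 kcal/mol reaction energy in free energy (low modes after Grimme, 1 atm) between the separate, relaxed molecules of the two sides at ωB97M-V/def2-TZVP//B3LYP-D3(BJ)/def2-SVP in the gas phase. For the climb to the saddle point the calculation gives a barrier of 32.9 kcal/mol in free energy (low modes after Grimme, 1 atm) above the separated molecules at ωB97M-V/def2-TZVP//B3LYP-D3(BJ)/def2-SVP in the gas phase. The blind forecast of 27.5 kcal/mol for the barrier in free energy (low modes after Grimme, 1 atm) above the separated molecules at ωB97M-V/def2-TZVP//B3LYP-D3(BJ)/def2-SVP in the gas phase lies 5.4 kcal/mol under the calculated value.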